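Groups first, as drawn. In the azimine `C/[N:6]=[N+:8](\C)[N-:2]C(=O)C(F)(F)F` the chain of three nitrogens runs N6, N8, N2: N6 carries a methyl group, N8 carries a methyl group and the formal positive charge, and N2 carries the formal negative charge and a trifluoroacetyl group, whose carbonyl carbon is bonded directly to N2 and bears a trifluoromethyl group. In the alkene `C/[CH:5]=[CH:9]/CC#N`, drawn trans, C5 carries a methyl group and one hydrogen, and C9 carries one hydrogen and a methylene group that ends in the cyano group. The product is `C[N:6]1[N:8](C)[N:2](C(=O)C(F)(F)F)[C@@H:5](C)[C@@H:9]1CC#N`. As drawn, from left to right, this step is a 1,3-dipolar cycloaddition of an azimine to an alkene.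

Two bonds form: N6-C9 and N2-C5. The labels give the pairing: the end nitrogen with the methyl group bonds to the alkene carbon with the cyanomethyl group, and the end nitrogen with the trifluoroacetyl group bonds to the alkene carbon with the methyl group. The N6-N8 double bond drops to a single bond, and the C9-C5 double bond drops to a single bond. The formal charges on N8 and N2 are gone in the product, where all three nitrogens are neutral as drawn. The product has a five-membered ring of three nitrogens and two carbons, and C5 and C9 are both drawn as stereocentres.

Barriers are told in electronic energy, at B3LYP-D3(BJ)/def2-SVP; every barrier is taken from the separated molecules; a solvent model enters by single points alone, on the geometries optimised in the gas phase. The path computed for this step runs through the exo saddle point. This step has a barrier of 13.6 kcal/mol in a conductor-like polarizable continuum model of acetonitrile and one of 13.0 kcal/mol in the SMD (solvation model based on density) continuum model of acetonitrile: the change of model shifts the barrier by -0.6 kcal/mol. Looking at all 224 counted steps of this class, eight of ten shifts lie from -1.2 kcal/mol to -0.3 kcal/mol, around a median of -0.7 kcal/mol; this step, itself counted, lies within that span. Should a further step of the class come up, the barrier in the SMD model of acetonitrile is estimated as the one in the conductor-like model of acetonitrile less 0.7 kcal/mol, the margin being 0.5 kcal/mol, the span's greatest distance from the median; the margin takes up the spread of the shift: how near a continuum model comes to a real solvent is another matter; with 0.5 kcal/mol of margin on 0.7 kcal/mol, eight cases of ten share the sign of the shift, while its size runs from -1.2 kcal/mol to -0.3 kcal/mol. This step's barrier by the rule is 13.6 kcal/mol less 0.7 kcal/mol, which is 12.9 kcal/mol, beside 13.0 kcal/mol computed in the SMD model of acetonitrile, a distance of 0.1 kcal/mol, inside the margin; without the 0.7 kcal/mol of the rule the gap is 0.6 kcal/mol. On the same geometries the more reliable ωB97M-V/def2-TZVP puts this step's gas-phase barrier 9.5 kcal/mol higher than B3LYP-D3(BJ)/def2-SVP does.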